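Which bonds have to change in `c1ccc(O[C@@H:7]2[N:8]=[CH:9][CH2:5]2)cc1>>c1ccc(O/[CH:7]=[N:8]/[CH:9]=[CH2:5])cc1`? C5-C7 breaks, which opens the four-membered ring of C5, C7, N8 and C9. C5-C9 rises to a double bond, N8-C7 rises to a double bond, and C9-N8 drops to a single bond. The phenoxy group stands on C7 on both sides of the arrow.

The step drawn here, read from left to right, is a four-electron ring opening of a 1-azetine.

What has to be known before any barrier for this step can be trusted as a number? Its level, to begin with. The saddle point and the minima on both sides were optimised at B3LYP-D3(BJ)/def2-SVP, and every other level below is a single point on those geometries.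

Energies are given in electronic energy at B3LYP-D3(BJ)/def2-SVP in the gas phase, unless something else is named, and a barrier is counted from the reactant at its lowest located minimum. How much does it cost to reach the saddle point from `C1=N[C@@H](Oc2ccccc2)C1`? The calculation gives a 24.1 kcal/mol barrier in electronic energy above the reactant at its lowest located minimum at B3LYP-D3(BJ)/def2-SVP in the gas phase. And what separates the two ends of the step? Here the answer is a -15.7 kcal/mol reaction energy in electronic energy between the separate, relaxed molecules of the two sides at B3LYP-D3(BJ)/def2-SVP in the gas phase.

A sceptic asks at once whether these two numbers belong to the step or to the level. How far do they differ on the same geometries, and in which direction?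

Begin with the level that departs from the geometry's own in its basis set alone. The saddle point now stands at a 23.5 kcal/mol barrier in electronic energy above the reactant at its lowest located minimum at B3LYP-D3(BJ)/def2-TZVP//B3LYP-D3(BJ)/def2-SVP in the gas phase. For the two ends, there is a -16.0 kcal/mol reaction energy in electronic energy between the separate, relaxed molecules of the two sides at B3LYP-D3(BJ)/def2-TZVP//B3LYP-D3(BJ)/def2-SVP in the gas phase. What size of shift is that for the barrier? Set against B3LYP-D3(BJ)/def2-SVP, B3LYP-D3(BJ)/def2-TZVP//B3LYP-D3(BJ)/def2-SVP moves the barrier, counted from the reactant at its lowest located minimum, by 0.6 kcal/mol, which counts as about the same, both in electronic energy in the gas phase.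

The next level exchanges functional and basis set at once. What has to be checked is the same pair of numbers. The step now has a 28.3 kcal/mol barrier in electronic energy above the reactant at its lowest located minimum at M06-2X/6-31G(d)//B3LYP-D3(BJ)/def2-SVP in the gas phase. Its two ends are separated by a -9.2 kcal/mol reaction energy in electronic energy between the separate, relaxed molecules of the two sides at M06-2X/6-31G(d)//B3LYP-D3(BJ)/def2-SVP in the gas phase. Against the starting level, set against B3LYP-D3(BJ)/def2-SVP, M06-2X/6-31G(d)//B3LYP-D3(BJ)/def2-SVP raises the barrier, counted from the reactant at its lowest located minimum, by 4.1 kcal/mol, both in electronic energy in the gas phase.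

What happens when that functional is kept and the basis set is exchanged? The saddle point comes out with a 27.4 kcal/mol barrier in electronic energy above the reactant at its lowest located minimum at M06-2X/def2-TZVP//B3LYP-D3(BJ)/def2-SVP in the gas phase. The ends of the step show a -10.9 kcal/mol reaction energy in electronic energy between the separate, relaxed molecules of the two sides at M06-2X/def2-TZVP//B3LYP-D3(BJ)/def2-SVP in the gas phase. Set against B3LYP-D3(BJ)/def2-SVP, M06-2X/def2-TZVP//B3LYP-D3(BJ)/def2-SVP raises the barrier, counted from the reactant at its lowest located minimum, by 3.3 kcal/mol, both in electronic energy in the gas phase.

One functional remains to be asked about, on the basis set of the geometry's own level. Its answer for the saddle point is a 26.5 kcal/mol barrier in electronic energy above the reactant at its lowest located minimum at PBE0-D3(BJ)/def2-SVP//B3LYP-D3(BJ)/def2-SVP in the gas phase. For the two ends it has a -10.7 kcal/mol reaction energy in electronic energy between the separate, relaxed molecules of the two sides at PBE0-D3(BJ)/def2-SVP//B3LYP-D3(BJ)/def2-SVP in the gas phase. Set against B3LYP-D3(BJ)/def2-SVP, PBE0-D3(BJ)/def2-SVP//B3LYP-D3(BJ)/def2-SVP raises the barrier, counted from the reactant at its lowest located minimum, by 2.4 kcal/mol, both in electronic energy in the gas phase.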